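Which bonds change in `C[S@:4](=[O:1])[S:2][CH:7](c1ccoc1)c1ccoc1>>C[S:4][OH:1].c1cc([C:7](c2ccoc2)=[S:2])co1`, and how high is the barrier of this step?

H7-O1 has to form, while H7-C7 and S2-S4 have to break. The step drawn here, read from left to right, is a syn elimination of a thiosulfinate over five centres, giving a thiocarbonyl compound and a sulfenic acid. Let us go through the drawing slowly, starting on the left with the single reactant, `C[S@:4](=[O:1])[S:2][CH:7](c1ccoc1)c1ccoc1`. Its backbone runs from a methyl group through S4 and S2 to C7. S4 is a stereocentre as drawn, and it carries the methyl group, a double bond to O1 and a single bond to S2. S2 has two neighbours, S4 and C7. C7 is a saturated carbon that holds H7, S2 and two furan rings. Each furan ring is joined to C7 through a ring carbon that has no bond to the ring oxygen. H7 is the one hydrogen on C7, and O1 is the one oxygen on S4, so the new bond H7-O1 links the two ends of that sulfur chain. At the saddle point the reacting atoms H7, O1, S4, S2 and C7 form a ring of five atoms. Losing S2-S4 separates the molecule into two products. In `C[S:4][OH:1]`, S4 bears the methyl group and O1, O1 bears the former H7, and S4-O1 drops to a single bond. In `[S:2]=[C:7](c1ccoc1)c1ccoc1`, C7-S2 rises to a double bond, and C7 bears the two furan rings.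

The two barriers are taken from the reactant at its lowest located minimum; one level serves throughout, B3LYP-D3(BJ)/def2-SVP in the gas phase, for geometries and harmonic frequencies too; in this class one molecule passes through the saddle point. Vibrations keep half a quantum each even at absolute zero: the zero-point energy; its change on the way to the saddle point goes into the barrier. A barrier of 9.9 kcal/mol with zero-point energy stands beside this step's electronic barrier of 13.4 kcal/mol: the correction is -3.5 kcal/mol. 96 steps counted for the class: a median correction of -3.5 kcal/mol, four in five between -3.9 kcal/mol and -3.3 kcal/mol; this step's correction lies inside that range. Taking 3.5 kcal/mol off the electronic barrier of each of these steps gave the one with zero-point energy to within 0.4 kcal/mol in at least four cases in five: the margin to keep. On this step the rule predicts 9.9 kcal/mol, the calculation finds 9.9 kcal/mol, 0.0 kcal/mol away, inside the margin. A basis as small as def2-SVP describes oxidised sulfur poorly. B3LYP-D3(BJ)/def2-SVP puts this step's electronic barrier too low: on the same geometries ωB97M-V/def2-TZVP gives 25.1 kcal/mol.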